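Which bonds change, and between which atoms, when the cyclic ketone on the left of `FC(F)(F)[C:7]1=[C:8](c2ncco2)[CH2:3][C:5](=[O:1])[CH2:2]1>>[O+:1]#[C-:5].FC(F)(F)[C:7]([C:8](c1ncco1)=[CH2:3])=[CH2:2]` gives the two molecules on the right?

C3-C5 and C2-C5 have to be broken, and each bond of the products joins a pair of atoms already bonded in the ketone. As drawn, from left to right, this step is a cheletropic loss of carbon monoxide from a cyclic ketone to a diene.

On the left stands one molecule, the ketone `[O:1]=[C:5]1[CH2:3][C:8](c2ncco2)=[C:7](C(F)(F)F)[CH2:2]1`, a five-membered ring of carbon atoms. Its carbonyl carbon C5 carries O1 through a double bond and has the methylene carbons C2 and C3 as ring neighbours. C2 is attached to C7 and C3 to C8, and C8-C7 is the double bond of the ring. C7 bears a trifluoromethyl group. C8 bears an oxazole ring, joined through the carbon that lies between its nitrogen and its oxygen.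

On the right stand two molecules. Carbon monoxide `[C-:5]#[O+:1]` consists of C5 and O1, and C5-O1 is drawn there as a triple bond, with a positive formal charge on O1 and a negative one on C5. The other product is the open-chain diene `[CH2:3]=[C:8]([C:7](=[CH2:2])C(F)(F)F)c1ncco1`, which holds the four remaining ring carbons as the chain C2, C7, C8, C3. In it C3-C8 rises to a double bond and C7-C2 rises to a double bond, with C2 and C3 as the methylene ends of the chain. C8-C7 drops to a single bond and links the two double bonds.

The two levels differ in how the energy is computed, not in the structures: the geometries are those of B3LYP-D3(BJ)/def2-SVP; each reaction energy is taken between the separate, relaxed molecules of the two sides; the energies are electronic, in the gas phase. This step's reaction energy is 31.3 kcal/mol at B3LYP/def2-SVP and 34.3 kcal/mol at B3LYP-D3(BJ)/def2-SVP, a shift of +3.0 kcal/mol. Within the class, over 454 counted steps, the median shift is +3.7 kcal/mol, with eight of ten between +2.7 kcal/mol and +4.2 kcal/mol; this step, one of those counted, lies inside that span. As to a further step of the class, add 3.7 kcal/mol to its reaction energy at B3LYP/def2-SVP to estimate the one at B3LYP-D3(BJ)/def2-SVP, with a margin of 1.0 kcal/mol (how far that span reaches from its median); what the margin covers is the shift's spread among the counted steps, not the error of either level. For this step the rule yields 31.3 kcal/mol plus 3.7 kcal/mol, that is 35.0 kcal/mol; the value computed at B3LYP-D3(BJ)/def2-SVP is 34.3 kcal/mol, 0.7 kcal/mol away, inside the margin. On the same geometries the more reliable ωB97M-V/def2-TZVP gives this step a reaction energy of +27.4 kcal/mol.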